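`C=C/[CH:6]=[N+:4](/C)[CH2-:7].FC(F)(F)[CH:9]=[CH2:5]>>C=C[C@@H:6]1[N:4](C)[CH2:7][C@H:9](C(F)(F)F)[CH2:5]1`

`CC(=O)/[CH:6]=[N+:4](/C)[CH2-:7].FC(F)(F)[CH:9]=[CH2:5]>>CC(=O)[C@H:6]1[N:4](C)[CH2:7][C@@H:9](C(F)(F)F)[CH2:5]1`

The two reactions shown share their class: either one, taken from left to right as drawn, is a 1,3-dipolar cycloaddition of an azomethine ylide to an alkene.

The one change between the two structures is the group on C6: a vinyl group in the vinyl member, an acetyl group in the acetyl member. On the left-hand side, that group stands directly on an atom whose bonds change. On the right-hand side it is on C6 again, now a ring carbon bonded to N4 and C5.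

The left-hand side of each reaction has two molecules. One is the azomethine ylide: C6 is double-bonded to N4, N4 carries a positive charge and a methyl group, and C7 is a methylene end with a negative charge. The other is the alkene, with C5 as its methylene end and the trifluoromethyl group on C9. The right-hand side has one neutral molecule, a five-membered ring running from C6 through N4, C7, C9 and C5 back to C6. Two bonds are new there: C6-C5 and C7-C9. Two double bonds are gone: C5-C9 drops to a single bond, and so does C6-N4. The charges on N4 and C7 are gone too.

Which member has the lower, that is the more negative, reaction energy is said only for differences above 1.0 kcal/mol; what is compared throughout is the electronic reaction energy in the gas phase; at neither level is a structure relaxed again: reactants and products stand as optimised at B3LYP-D3(BJ)/def2-SVP; either member's reaction energy is a difference between the separate, relaxed molecules of the two sides: right-hand side less left-hand side.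

At B3LYP-D3(BJ)/def2-SVP the reaction energy of the vinyl member is -65.1 kcal/mol and that of the acetyl member -53.2 kcal/mol, so that the vinyl member lies 11.9 kcal/mol lower.

Taken at B3LYP-D3(BJ)/def2-TZVP, the reaction energy is -57.7 kcal/mol in the vinyl member's case and -44.7 kcal/mol in the acetyl member's: the vinyl member is lower in reaction energy by 13.0 kcal/mol.

The acetyl member's reaction energy less the vinyl member's equals the energy of an exchange on paper, in which the acetyl member's reaction runs forwards and the vinyl member's backwards.

From B3LYP-D3(BJ)/def2-SVP to B3LYP-D3(BJ)/def2-TZVP, +7.4 kcal/mol is the shift of the vinyl member's reaction energy and +8.5 kcal/mol that of the acetyl member's; the difference between the two changes by 1.1 kcal/mol, from +11.9 kcal/mol to +13.0 kcal/mol.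

The count for this class covers 381 pairs built from 354 reactions: a pair's difference changes by a median of 0.5 kcal/mol, against 6.7 kcal/mol for a reaction energy alone, both as sizes; in eight pairs out of ten the change is 1.1 kcal/mol or less; a lower member can be named at B3LYP-D3(BJ)/def2-SVP in 298 pairs: at B3LYP-D3(BJ)/def2-TZVP the same member is lower in 260, the other in none, and the call is too close in 38; this pair was itself counted.

For a pair of the class that was not counted, take the difference as it stands at B3LYP-D3(BJ)/def2-SVP and use that value at B3LYP-D3(BJ)/def2-TZVP: eight pairs out of ten stay within 1.1 kcal/mol; the ranking is kept in 260 of 298 ranked pairs; one reaction energy alone shifts by 6.7 kcal/mol in the median, at least double the 0.5 kcal/mol of a difference; what is measured is the change of level, not the error of either level.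

The rule, applied to this pair, misses by 1.1 kcal/mol, within the 1.1 kcal/mol allowed; and the vinyl member keeps the lower reaction energy from B3LYP-D3(BJ)/def2-SVP to B3LYP-D3(BJ)/def2-TZVP.

How often such an estimate holds was counted on some computed cases of the class; for further cases it may hold less often.

B3LYP-D3(BJ)/def2-TZVP puts the reaction energies too high: on the same geometries ωB97M-V/def2-TZVP gives -72.9 kcal/mol for the vinyl member and -58.4 kcal/mol for the acetyl member.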